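`[CH2:8]=[NH+:7][CH2-:4].CC(C)(C)O/[CH:1]=[CH:6]\C`

Two bonds have to be made, C8-C6 and C4-C1, in the reaction `[CH2:8]=[NH+:7][CH2-:4].CC(C)(C)O/[CH:1]=[CH:6]\C>>CC(C)(C)O[C@H:1]1[CH2:4][NH:7][CH2:8][C@H:6]1C`. As drawn, from left to right, this step is a 1,3-dipolar cycloaddition of an azomethine ylide to an alkene. The dipole, `[CH2:8]=[NH+:7][CH2-:4]`, is a chain of three heavy atoms: C8 is a methylene carbon doubly bonded to N7, N7 carries one hydrogen and the formal positive charge, and C4 is a methylene carbon with the formal negative charge, singly bonded to N7. The alkene, `CC(C)(C)O/[CH:1]=[CH:6]\C`, is an enol ether: C1 bears one hydrogen and the oxygen of a tert-butoxy group, C6 bears one hydrogen and a methyl group, and the oxygen and the methyl group are drawn cis across C6-C1. In the same step, C8-N7 drops to a single bond and C6-C1 drops to a single bond. At the saddle point the reacting atoms form a ring of five atoms, with an endo shape, the methyl group being the reference. The product, `CC(C)(C)O[C@H:1]1[CH2:4][NH:7][CH2:8][C@H:6]1C`, contains a new saturated ring of four carbons and N7, and it bears no formal charges: N7 is a neutral secondary amine nitrogen, C1 carries the tert-butoxy group and C6 the methyl group. The two barriers are taken from the separated molecules; one level serves throughout, B3LYP-D3(BJ)/def2-SVP, for geometries and harmonic frequencies too; free energies are for ideal gases at 1 atm each, 298.15 K; in this class two molecules meet at the saddle point. A Gibbs free energy of activation adds to the electronic barrier the changes in zero-point energy, thermal enthalpy and, times minus the temperature, entropy. This step shows 2.8 kcal/mol as electronic barrier and 16.9 kcal/mol in free energy, hence a correction of +14.1 kcal/mol. Taken alone the entropy term amounts to +13.2 kcal/mol; joining two freely moving molecules into one unit at the saddle point trades translation and rotation for vibration. Four in five corrections among 170 counted steps of this class fall between +13.3 kcal/mol and +15.2 kcal/mol; the median is +14.3 kcal/mol; the step told here lies inside that range. Adding 14.3 kcal/mol to the electronic barrier of each of these steps gave the one in free energy to within 1.0 kcal/mol in at least four cases in five: the margin to keep. 2.8 kcal/mol plus 14.3 kcal/mol makes 17.1 kcal/mol; computed: 16.9 kcal/mol; the gap, 0.2 kcal/mol, lies inside the margin.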